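The question is how the formyl group of `CCO[C:6]1=[CH:7][CH:5]=[CH:9][C@:4]1(C)[CH:1]=O` can shift to a neighbouring ring carbon: which bonds change on each path, how far have they come at each transition state, and how high is each barrier?

The molecule has a five-membered carbon ring with two double bonds in it. C4 is the ring carbon that bears both the methyl group and the formyl group, and the carbon of that formyl group is C1. C4 has two neighbours in the ring. C6, on one side, carries the ethoxy group and is double-bonded to C7. C9, on the other side, carries a hydrogen and is double-bonded to C5. C7 and C5 each carry one hydrogen. C1 therefore has two places to go: C6 or C9.

One path is the shift onto the substituted carbon, `CCO[C:6]1=[CH:7][CH:5]=[CH:9][C@:4]1(C)[CH:1]=O>>CCO[C@@:6]1([CH:1]=O)[CH:7]=[CH:5][CH:9]=[C:4]1C`. Here C1-C4 breaks and C1-C6 forms. C4-C9 and C7-C5 rise to double bonds, while C6-C7 and C5-C9 drop to single bonds. The product has the ethoxy group and the formyl group on C6, and C4 keeps its methyl group as a carbon of a double bond.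

The other path is the shift away from the group, `CCO[C:6]1=[CH:7][CH:5]=[CH:9][C@:4]1(C)[CH:1]=O>>CCO[C:6]1=[C:4](C)[C@@H:9]([CH:1]=O)[CH:5]=[CH:7]1`. C1-C4 breaks here as well, and C1-C9 forms. C4-C6 and C5-C7 rise to double bonds, while C9-C5 and C7-C6 drop to single bonds. The product has the formyl group and a hydrogen on C9, and C6 keeps its ethoxy group as a carbon of a double bond.

The ring stays five-membered on both paths, and each product again has two double bonds in the ring. The two paths share the bond that breaks, C1-C4, and they differ in the bond that forms. Which share of its change has each of these bonds made at each saddle point, and which path has the lower barrier?

For the bonds, bond orders are Wiberg bond orders in the IAO basis, at B3LYP-D3(BJ)/def2-SVP. Take the shift onto the substituted carbon path. There C1-C4 has made 62% of its change in bond order at the transition state of the shift onto the substituted carbon path, and C1-C6 has made 48% of its change in bond order. On average the two forming and breaking bonds stand at 55% of their change in bond order, with a synchronicity of 0.87 at the transition state of the shift onto the substituted carbon path.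

Now the shift away from the group path. Here C1-C9 has made 53% of its change in bond order at the transition state of the shift away from the group path, and C1-C4 has made 49% of its change in bond order. On average the two forming and breaking bonds stand at 51% of their change in bond order, with a synchronicity of 0.96 at the transition state of the shift away from the group path. As for the place of each saddle point on its path, the transition state is central in both paths.

Next come the heights. Energies are given in electronic energy at ωB97M-V/def2-TZVP//B3LYP-D3(BJ)/def2-SVP in the gas phase and a barrier is counted from the reactant at its lowest located minimum, unless something else is named. Both paths leave the same reactant. From the shift onto the substituted carbon path to the shift away from the group path the barrier in electronic energy above the reactant at its lowest located minimum at ωB97M-V/def2-TZVP//B3LYP-D3(BJ)/def2-SVP in the gas phase goes down by 1.8 kcal/mol, from 18.5 kcal/mol to 16.7 kcal/mol. In the verdict of the calculation, the shift away from the group path is favoured over the shift onto the substituted carbon path, of the paths computed. In a second set of energies, the barrier in electronic energy above the reactant at its lowest located minimum at B3LYP-D3(BJ)/def2-SVP in the gas phase on the shift away from the group path, 15.3 kcal/mol, is lower than that on the shift onto the substituted carbon path, 17.9 kcal/mol.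

And how do the two products stand against the reactant? The reaction energy in electronic energy between the reactant and the product, each at its lowest located minimum at ωB97M-V/def2-TZVP//B3LYP-D3(BJ)/def2-SVP in the gas phase on the shift onto the substituted carbon path, 7.0 kcal/mol, is higher than that on the shift away from the group path, 1.0 kcal/mol.

How do the two transition states compare? For the mean progress of the bonds, the mean share of their change in bond order that the two forming and breaking bonds have made at the transition state of the shift onto the substituted carbon path, 55%, and that at the transition state of the shift away from the group path, 51%, are about the same. How evenly do the bonds change on each path? The synchronicity at the transition state of the shift away from the group path, 0.96, is larger than that at the transition state of the shift onto the substituted carbon path, 0.87. And what of the bond that breaks on both paths? The share of its change in bond order that C1-C4 has made at the transition state of the shift away from the group path, 49%, is smaller than that at the transition state of the shift onto the substituted carbon path, 62%.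

Does the share of C1-C4 go along with the barrier in this pair?

In this pair the lower barrier in electronic energy above the reactant at its lowest located minimum at ωB97M-V/def2-TZVP//B3LYP-D3(BJ)/def2-SVP in the gas phase goes with the smaller share of its change in bond order that C1-C4 has made at the transition state.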